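`COC(=O)c1ccc[c:3]([O:4]/[C:1](C)=[N:7]/C)c1>>COC(=O)c1ccc[c:3]([N:7](C)[C:1](C)=[O:4])c1`

`C/[N:7]=[C:1](\C)[O:4][c:3]1cccc(-c2ccco2)c1>>C[N:7]([C:1](C)=[O:4])[c:3]1cccc(-c2ccco2)c1`

One class holds both reactions shown: taken from left to right as drawn, either one is a Chapman rearrangement.

The same four labelled atoms take part in the methoxycarbonyl member and in the 2-furyl member: the benzene ring carbon C3, the oxygen O4, the carbon C1 and the nitrogen N7. On the left-hand side of each reaction stands an imidate. O4 links C3 to C1, C1 bears a methyl group, and N7, doubly bonded to C1, bears a second methyl group. On the right-hand side stands a tertiary amide. N7 is bonded to C3, to C1 and to its methyl group, and O4 is the carbonyl oxygen on C1. In both reactions the C3-N7 bond forms and the C3-O4 bond breaks. O4-C1 rises to a double bond, and C1-N7 drops to a single bond.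

One group differs between the two reactions. The methoxycarbonyl member has an ester group on the benzene ring, attached through its carbonyl carbon. The 2-furyl member has at that ring position a furan ring, attached through the carbon next to the furan oxygen. That position is meta to C3, with one ring carbon between them. On the left-hand and right-hand sides alike, the group stands on no atom whose bonds change and next to none, two ring bonds away from C3.

The level B3LYP-D3(BJ)/def2-SVP and electronic energy are common to the four reaction energies; one definition serves both members: right-hand side less left-hand side, taken between the reactant and the product, each at its lowest located minimum; lower means further towards the negative; at 1.0 kcal/mol or less apart, two reaction energies are too close to call; in the solvent model no structure is relaxed again: reactants and products stand as optimised in the gas phase.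

For the reaction energy in the gas phase the calculation returns -20.6 kcal/mol for the methoxycarbonyl member and -21.3 kcal/mol for the 2-furyl member; neither is named as the lower, since 0.7 kcal/mol is too close to call.

Taken in a conductor-like polarizable continuum model of toluene, the reaction energy is -21.4 kcal/mol in the methoxycarbonyl member's case and -22.6 kcal/mol in the 2-furyl member's: the 2-furyl member is lower in reaction energy by 1.2 kcal/mol.

Run the 2-furyl member's reaction forwards and the methoxycarbonyl member's backwards, on paper: the energy of that exchange is the 2-furyl member's reaction energy less the methoxycarbonyl member's.

From the gas phase to the conductor-like model of toluene, -0.8 kcal/mol is the shift of the methoxycarbonyl member's reaction energy and -1.3 kcal/mol that of the 2-furyl member's; the difference between the two changes by 0.5 kcal/mol, from -0.7 kcal/mol to -1.2 kcal/mol.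

For 178 counted pairs from 132 reactions of the class, a pair's difference changes by a median of 0.2 kcal/mol, against 0.7 kcal/mol for a reaction energy alone, both as sizes; in eight pairs out of ten the change is 0.5 kcal/mol or less; for the 67 pairs that can be ranked in the gas phase, the ranking in the conductor-like model of toluene is the same in 53, reversed in none and too close to call in 14; the pairs counted for the class include this pair.

For one more pair from the class, the difference in the gas phase serves as the estimate in the conductor-like model of toluene, to within 0.5 kcal/mol eight times out of ten; in 53 of the 67 ranked pairs the lower member stays the same; single reaction energies are shifted at least twice as much, 0.7 kcal/mol against 0.2 kcal/mol in the median; what is measured is the change of medium, not the error of the continuum model.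

Carried over unchanged, this pair's difference would be off by 0.5 kcal/mol, within the 0.5 kcal/mol allowed; the call is too close in the gas phase; in the conductor-like model of toluene the lower reaction energy belongs to the 2-furyl member.

How often such an estimate holds was counted on some computed cases of the class; for further cases it may hold less often.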